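The ring in which the bonds change at the saddle point holds six atoms, and the reaction as drawn names them: `CC[C:8]1=[CH:5][CH:2]=[CH:7]C1.CC(=O)OC[CH:3]=[O:9]>>CC[C@:8]12C[C@H:7]([CH:2]=[CH:5]1)[O:9][C@H:3]2COC(C)=O`. Four of these atoms, C8, C5, C2 and C7, belong to the five-membered carbon ring of the first reactant, where C8 carries the ethyl group and a methylene carbon links C7 back to C8. The other two, C3 and O9, are the carbon and oxygen of the aldehyde group, and C3 carries the acetoxymethyl group. Reading the two sides against each other, C8-C3 and C7-O9 are new bonds. C3-O9 drops to a single bond, as do C8-C5 and C2-C7, while C5-C2 rises to a double bond. The step drawn here, read from left to right, is a hetero-Diels-Alder reaction of a diene with a heterodienophile. The saddle point is exo, with the acetoxymethyl group as the reference group on the heterodienophile.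

The saddle point and the minima on both sides were optimised at B3LYP-D3(BJ)/def2-SVP. Each further level discussed here is a single point on those geometries. What follows concerns this one saddle point and these three levels, and it ranks none of them. How high is the barrier at the level of the optimisation? What do the two single points give for the same saddle point? How far does each stand from the first value?

Energies are given in electronic energy at B3LYP-D3(BJ)/def2-SVP in the gas phase and a barrier is counted from the separated molecules, unless something else is named. The step faces a 16.9 kcal/mol barrier above the separated molecules, in electronic energy at B3LYP-D3(BJ)/def2-SVP in the gas phase. The first single point returns a 14.5 kcal/mol barrier above the separated molecules, in electronic energy at PBE0-D3(BJ)/def2-SVP//B3LYP-D3(BJ)/def2-SVP in the gas phase. The second single point gives a 21.3 kcal/mol barrier above the separated molecules, in electronic energy at ωB97M-V/def2-TZVP//B3LYP-D3(BJ)/def2-SVP in the gas phase.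

Now the other end of the path, where the bicyclic product `CC[C@@]12C=C[C@@H](C1)O[C@H]2COC(C)=O` stands against the two starting molecules. The calculation assigns the step a -10.7 kcal/mol reaction energy between the separate, relaxed molecules of the two sides, in electronic energy at B3LYP-D3(BJ)/def2-SVP in the gas phase. The first single point yields a -18.5 kcal/mol reaction energy between the separate, relaxed molecules of the two sides, in electronic energy at PBE0-D3(BJ)/def2-SVP//B3LYP-D3(BJ)/def2-SVP in the gas phase. The second one provides a -12.5 kcal/mol reaction energy between the separate, relaxed molecules of the two sides, in electronic energy at ωB97M-V/def2-TZVP//B3LYP-D3(BJ)/def2-SVP in the gas phase.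

That leaves the distance between the barriers, taken against the level of the optimisation and in the same sequence. From B3LYP-D3(BJ)/def2-SVP to PBE0-D3(BJ)/def2-SVP//B3LYP-D3(BJ)/def2-SVP the barrier, counted from the separated molecules, falls by 2.4 kcal/mol; both barriers are in electronic energy in the gas phase. For the second single point, from B3LYP-D3(BJ)/def2-SVP to ωB97M-V/def2-TZVP//B3LYP-D3(BJ)/def2-SVP the barrier, counted from the separated molecules, rises by 4.4 kcal/mol; both barriers are in electronic energy in the gas phase.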